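The question is how high the barrier of the step `COC(OC)/[N:5]=[CH:6]/[CH:4]=[C:9](/C)[CH3:7]>>COC(OC)[NH:5]/[CH:6]=[CH:4]\[C:9](C)=[CH2:7]` stands, and which of the several numbers for one saddle point that word names.

N5 carries the carbon with two methoxy groups and is double-bonded to C6. C6 is joined to C4, C4 is double-bonded to C9, and C9 carries two methyl groups, of which C7 holds H7. As drawn, H7-C7 breaks and H7-N5 forms. C7-C9 and C4-C6 each rise to a double bond, while C9-C4 and C6-N5 each drop to a single bond. The step drawn here, read from left to right, is a [1,5] sigmatropic shift of hydrogen from a methyl group, cis to the imine carbon and facing the lone pair of nitrogen, to the nitrogen of a 1-azadiene, giving a dienamine.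

The forecaster reasoned that the methyl hydrogen would have to reach across the chain to N5. It expected the carbon-hydrogen bond to be substantially broken at the transition state. The forecaster argued that the lone pair and electronegativity of nitrogen would stabilize the partial charge that would develop. It expected a barrier a little below that of an all-carbon system. The forecaster reasoned that an imine should be somewhat more stable than its enamine. It expected the loss of alkene substitution to cost a little, with extended conjugation partly compensating. It concluded that the step would be mildly uphill.

What follows is electronic energy at ωB97M-V/def2-TZVP on geometries from B3LYP-D3(BJ)/def2-SVP in the gas phase, with each barrier counted from the reactant at its lowest located minimum, wherever nothing else is named. The starting value is a 29.9 kcal/mol barrier in electronic energy above the reactant at its lowest located minimum at ωB97M-V/def2-TZVP//B3LYP-D3(BJ)/def2-SVP in the gas phase. The blind forecast of 33.0 kcal/mol for the barrier in electronic energy above the reactant at its lowest located minimum at ωB97M-V/def2-TZVP//B3LYP-D3(BJ)/def2-SVP in the gas phase lies 3.1 kcal/mol over the calculated value.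

The kind of energy is the first setting to vary. Adding the vibrational ground state leaves a 27.0 kcal/mol barrier in electronic energy with zero-point energy above the reactant at its lowest located minimum at ωB97M-V/def2-TZVP//B3LYP-D3(BJ)/def2-SVP in the gas phase. Enthalpy comes next, with a 26.4 kcal/mol barrier in enthalpy above the reactant at its lowest located minimum at ωB97M-V/def2-TZVP//B3LYP-D3(BJ)/def2-SVP in the gas phase. The free energy then supplies a 27.8 kcal/mol barrier in free energy (harmonic, 1 atm) above the reactant at its lowest located minimum at ωB97M-V/def2-TZVP//B3LYP-D3(BJ)/def2-SVP in the gas phase. The treatment of the low modes brings a 27.8 kcal/mol barrier in free energy (low modes after Grimme, 1 atm) above the reactant at its lowest located minimum at ωB97M-V/def2-TZVP//B3LYP-D3(BJ)/def2-SVP in the gas phase.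

The standard state of a free energy for dissolved species is the fixed reference concentration at which every species is counted, and it takes the place of the reference pressure of a gas. On that footing the harmonic treatment supplies a 27.8 kcal/mol barrier in free energy (harmonic, 1 M) above the reactant at its lowest located minimum at ωB97M-V/def2-TZVP//B3LYP-D3(BJ)/def2-SVP in the gas phase. The low-mode treatment supplies a 27.8 kcal/mol barrier in free energy (low modes after Grimme, 1 M) above the reactant at its lowest located minimum at ωB97M-V/def2-TZVP//B3LYP-D3(BJ)/def2-SVP in the gas phase.

The level of theory is the next setting. Level after level on the same structures (the saddle point and the minima on both sides, from B3LYP-D3(BJ)/def2-SVP), the barrier in electronic energy above the reactant at its lowest located minimum in the gas phase reads 26.0 kcal/mol at B3LYP-D3(BJ)/def2-SVP, 28.3 kcal/mol at B3LYP-D3(BJ)/def2-TZVP, 29.4 kcal/mol at M06-2X/6-311+G(d,p), 27.0 kcal/mol at ωB97X-D/def2-SVP and 29.9 kcal/mol at ωB97M-V/def2-TZVP. Taking the changes one at a time, in electronic energy in the gas phase, the change from B3LYP-D3(BJ)/def2-SVP to B3LYP-D3(BJ)/def2-TZVP//B3LYP-D3(BJ)/def2-SVP raises the barrier, counted from the reactant at its lowest located minimum, by 2.3 kcal/mol. Next, in electronic energy in the gas phase, the change from B3LYP-D3(BJ)/def2-SVP to M06-2X/6-311+G(d,p)//B3LYP-D3(BJ)/def2-SVP raises the barrier, counted from the reactant at its lowest located minimum, by 3.4 kcal/mol. For the remaining functional, in electronic energy in the gas phase, the change from B3LYP-D3(BJ)/def2-SVP to ωB97X-D/def2-SVP//B3LYP-D3(BJ)/def2-SVP moves the barrier, counted from the reactant at its lowest located minimum, by 1.0 kcal/mol: the two values count as about the same.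

The continuum solvents come at the end of the comparison. The barrier, counted from the reactant at its lowest located minimum, moves by 0.9 kcal/mol on the way from the gas phase into a conductor-like polarizable continuum model of acetonitrile, at B3LYP-D3(BJ)/def2-SVP, in electronic energy: the two values count as about the same. With the same solvent, the barrier, counted from the reactant at its lowest located minimum, moves by 0.6 kcal/mol on the way from the gas phase into the SMD (solvation model based on density) continuum model of acetonitrile, at B3LYP-D3(BJ)/def2-SVP, in electronic energy: the two values count as about the same. Turning to the second solvent, the barrier, counted from the reactant at its lowest located minimum, moves by 0.4 kcal/mol on the way from the gas phase into a conductor-like polarizable continuum model of toluene, at B3LYP-D3(BJ)/def2-SVP, in electronic energy: the two values count as about the same. Its other model completes the set: the barrier, counted from the reactant at its lowest located minimum, moves by 0.0 kcal/mol on the way from the gas phase into the SMD (solvation model based on density) continuum model of toluene, at B3LYP-D3(BJ)/def2-SVP, in electronic energy: the two values count as about the same.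

There remains the place where the step leads. The step has a reaction energy that comes to 1.3 kcal/mol in electronic energy between the minima at the two ends of the path at ωB97M-V/def2-TZVP//B3LYP-D3(BJ)/def2-SVP in the gas phase. The same path has a reaction energy that comes to 0.8 kcal/mol in electronic energy between the minima at the two ends of the path at B3LYP-D3(BJ)/def2-SVP in the gas phase. The calculation adds a reaction energy that comes to 2.3 kcal/mol in electronic energy between the reactant and the product, each at its lowest located minimum at ωB97M-V/def2-TZVP//B3LYP-D3(BJ)/def2-SVP in the gas phase. The blind forecast of 4.0 kcal/mol for the reaction energy in electronic energy between the reactant and the product, each at its lowest located minimum at ωB97M-V/def2-TZVP//B3LYP-D3(BJ)/def2-SVP in the gas phase lies 1.7 kcal/mol over the calculated value and counts as a hit.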